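Which groups sit on or next to the reacting atoms in `COC[C:5](=[CH2:6])[CH2:7][S@+:8](C)[CH2-:4]>>COC[C:5]([CH2:6][CH2:4][S:8]C)=[CH2:7]`? A methoxymethyl group stands on C5, and a methyl group stands on S8. The step drawn here, read from left to right, is a [2,3]-sigmatropic rearrangement of an allylic sulfonium or ammonium ylide.

What is the reactant? The reactant `[CH2:6]=[C:5](COC)[CH2:7][S@@+:8]([CH2-:4])C` is neutral overall and carries two formal charges on neighbouring atoms: S8 bears the positive charge and the methylene carbon C4 the negative one. S8 holds three carbons, namely C4, C7 and the methyl group. C7 is a methylene that joins S8 to C5, and C5 is double-bonded to the terminal methylene C6. C5 bears no hydrogen, while each of C4, C6 and C7 bears two, in the reactant and in the product alike.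

Which bonds change? A new bond C6-C4 forms, and C7-S8 breaks. C5-C7 rises to a double bond, and C6-C5 drops to a single bond. S8-C4 is drawn as a single bond on both sides of the arrow.

Which atoms take part? The reacting atoms C4, S8, C7, C5 and C6 form a ring of five atoms at the saddle point.

What is new in the product `[CH2:7]=[C:5]([CH2:6][CH2:4][S:8]C)COC`? It is an uncharged thioether with no formal charge on S8 or C4. A two-carbon chain of C6 and C4 now joins C5 to S8, and the methyl group remains on S8. C7 is the terminal methylene of the alkene at C5, which keeps its methoxymethyl group.

On geometries from B3LYP-D3(BJ)/def2-SVP throughout: electronic energies in the gas phase, with barriers from the reactant at its lowest located minimum. At B3LYP-D3(BJ)/def2-SVP this step's barrier is 3.1 kcal/mol, at ωB97M-V/def2-TZVP 5.3 kcal/mol: a move by +2.2 kcal/mol. Eight of ten of the 31 steps of its class computed alike show a move between +4.0 kcal/mol and +8.8 kcal/mol, with a median of +6.3 kcal/mol: this step lies under the lower end of that span. Add the class's median to a barrier at B3LYP-D3(BJ)/def2-SVP: in eight of ten or more of these steps the sum lay within 2.5 kcal/mol of the barrier at ωB97M-V/def2-TZVP; on a next step of the class allow for as much. On this step itself 3.1 kcal/mol with the median added gives 9.4 kcal/mol, 4.1 kcal/mol from the 5.3 kcal/mol at ωB97M-V/def2-TZVP: outside that allowance; without the median added the miss is 2.2 kcal/mol; this step is itself among the 31 steps counted.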